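`N[C:9](=[O:7])[C:4](=O)[C:3](N)=O`

The bonds that change in this rearrangement lie in a ring of four atoms at the transition state: C3, C4, C9 and O7. The reactant `N[C:9](=[O:7])[C:4](=O)[C:3](N)=O` is a chain of three carbonyl carbons. C4 is the central one, and each of its neighbours, C3 and C9, carries an amino group. O7 is the carbonyl oxygen on C9. In the product `N[C:9]([O:7][C:3](N)=O)=[C:4]=O` the group built on C3, with its amino nitrogen and its own oxygen, is no longer attached to C4 but to O7. Read off the drawn structures, C4-C3 breaks and C3-O7 forms. Within the same ring C4-C9 rises to a double bond, and C9-O7 drops to a single bond. C4 keeps its oxygen throughout, so the product carries a carbon that is doubly bonded on both sides.

Three questions remain open once the structures have been read. How high is the energy at successive places between the two minima? Where on that route does the transition state lie? And how far has each of the two bonds at C3 changed where the energy is at its top?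

Some conventions are needed before any value is quoted. For the energies, unless something else is named, an energy here is an electronic energy at B3LYP-D3(BJ)/def2-SVP in the gas phase, and a barrier is counted from the minimum at the reactant end of the path. For the electronic descriptors, the bond orders are of Wiberg's kind, in the IAO basis and the charges are IAO charges.

The place to start is the reactant end of the route, and the thing to look at there is the distance from C3 to the oxygen that will receive it, beside the carbon-carbon link that still holds the migrating group. In the calculation, at 2% of the stretch of the path in which the bonds change the electronic energy at B3LYP-D3(BJ)/def2-SVP in the gas phase is 17.4 kcal/mol above the minimum at the reactant end of the path, with C3-O7 at 2.40 Å (bond order 0.03), C4-C3 at 1.67 Å (0.80).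

The next matter is the location of the saddle point. On this, the transition state comes at 47% of the stretch of the path in which the bonds change. As a classification, judged by how far the bond changes have come, the transition state is late. As to the form of the profile, the path runs in one stage.

The progress of each bond at C3 is given separately. For the bond to carbon, C4-C3 is half changed at 33% of the stretch of the path in which the bonds change. For the bond to oxygen, C3-O7 is half changed at 43% of that stretch.

It remains to inspect the same two contacts at C3 just beyond the saddle point, on the product side. There, at 50% of the stretch of the path in which the bonds change the electronic energy at B3LYP-D3(BJ)/def2-SVP in the gas phase is 69.6 kcal/mol above the minimum at the reactant end of the path, with C3-O7 at 1.54 Å (bond order 0.70), C4-C3 at 2.48 Å (0.12).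

What this case shows is confined to a single gas-phase route and to the two treatments of its energy. The top of the path corresponds to a barrier of 70.2 kcal/mol in electronic energy above the minimum at the reactant end of the path at B3LYP-D3(BJ)/def2-SVP in the gas phase. A single-point evaluation on the same geometries yields a barrier of 68.5 kcal/mol in electronic energy above the minimum at the reactant end of the path at ωB97M-V/def2-TZVP//B3LYP-D3(BJ)/def2-SVP in the gas phase.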